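What happens in `C1CC[C@@H]([C@H](Oc2nc(N)c3c(n([C@H]4[C@H:2]([O:6][C:8](C)=[O:5])[CH2:9]OC4)ccc3=O)n2)C1)C>>[O:6]=[C:8](C)[OH:5].Nc1c2c(nc(O[C@@H]3CCCC[C@@H]3C)n1)n([C@@H]1CO[CH:9]=[CH:2]1)ccc2=O`?

At first sight the forecaster pictured O5 pulling H9 from C9 in a cyclic arrangement. It expected cleavage of O6-C2 to run ahead of the proton within one concerted act. C2 should then carry partial cationic character, and the acetate should carry partial anionic character.

How high should the barrier be? The forecaster reasoned that a secondary centre at C2 would give a lower barrier than a primary ester. It judged that the ring would hold C2 and C9 nearly eclipsed, and it thought that this would place the cis hydrogen well for removal. The forecaster argued that the ring oxygen on C9 would withdraw electron density from the cationic centre at C2. It argued that the electron-poor bicyclic heterocycle on the other neighbouring carbon would disfavour positive charge there as well. These effects should cancel part of the secondary-centre benefit, so the forecaster expected a barrier slightly above that of a simple secondary acetate.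

How far should the bonds stretch? The forecaster reasoned that the withdrawing substituents would discourage extreme ionisation. O6-C2 should be well stretched all the same. The proton should sit roughly central in its transfer, slightly nearer the acceptor.

And the calculation? The reaction is a loss of acetic acid from an acetate.

Both energies and geometries were taken from OrbMol v2 (a neural network potential). The potential approximates ωB97M-V with def2-TZVPD. The electronic energies were corrected by a small network taught on similar steps at the potential's target DFT level. Here barriers count from the reactant-side minimum, in gas-phase electronic energy.

How high is the barrier? This step carries a 54.7 kcal/mol barrier. The blind guess of 46.0 kcal/mol for the barrier proved 8.7 kcal/mol too low. The path began from one initial conformer.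

What is the energy balance of the step? It has a reaction energy that comes to 6.8 kcal/mol from start to end of the path, the products staying together as one complex.

Now the saddle point itself. Here GFN2-xTB supplied the bond orders, of Wiberg's kind. Of the two bonds that break, the saddle point holds O6-C2 with a bond order of 0.32 in the transition state and C9-H9 with a bond order of 0.44. The bond that forms appears as O5-H9 with a bond order of 0.38. Around C8 the same structure has C8-O5 with a bond order of 1.41 and C8-O6 with a bond order of 1.48. The ring carbons show C2-C9 with a bond order of 1.37.

Then the lengths, with the carbon-oxygen bond at C2 as the next question. The optimised structures have O6-C2 at 1.44 Å at the start of the path and an O6-C2 distance of 1.98 Å at the saddle point. The guess of 2.15 Å for O6-C2 was 0.17 Å too long.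

What remains is H9. Its computed distances are a C9-H9 distance of 1.09 Å at the path's start and an O5-H9 distance of 0.98 Å at the path's product end. The geometry around H9 at the saddle point has a C9-H9 separation of 1.33 Å at the transition state and an O5-H9 distance of 1.29 Å at the saddle point. The forecast of 1.27 Å for O5-H9 lay 0.02 Å too short. Zero-point energy is not part of the electronic energies, while a hydrogen moves in this step.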